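Notes to self on the ring contraction `C[c:8]1[n:7][c:9](O)[nH:2][cH:6]1>>[H]/[N:2]=[CH:6]/[C@@:8]1(C)[N:7]=[C:9]1O`. What the forecaster could see: the two drawn structures, the list of bonds that change, and the question asked. What it could not see: any geometry, any energy, any bond order from the calculation.

Reading the drawing myself. The reactant `C[c:8]1[cH:6][nH:2][c:9](O)[n:7]1` is a five-membered ring with two nitrogens, a methyl group on C8 and a hydroxy group on C9. The product `[H]/[N:2]=[CH:6]/[C@@:8]1(C)[N:7]=[C:9]1O` keeps C8, N7 and C9 as a three-membered ring, and C6 with N2 now hangs off C8 as a chain outside that ring. Across the ring C8-C9 forms. In the same step N2-C9 breaks. The reacting atoms C8, C9, N2 and C6 make a ring of four atoms at the saddle point.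

Now the forecast. The forecaster reasoned that closing a bond across the ring would destroy the delocalization of the five-membered heterocycle. It reasoned that the small ring of the product would be costly, so the step should run strongly uphill. In the forecaster's view the hydroxy and methyl groups could give only slight help, and the new imine would not pay back what the ring gives up. From an uphill step the forecaster inferred that the transition state should look like the product, that is, late. It therefore expected the new carbon-carbon contact to be pulled in from its distance across the ring, and it expected the opening carbon-nitrogen bond to be stretched beyond its ring length. For the barrier the forecaster argued that it would have to cover the lost delocalization and also the cost of the small ring and of rearranging the pi system, so it guessed a very high value.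

Next, the geometry. The path starts with N2-C9 measuring 1.36 Å at the reactant end of the path. At the saddle point the calculation gives lengths of 1.80 Å for C8-C9 and 2.03 Å for N2-C9 at the transition state. The path ends with C8-C9 measuring 1.44 Å at the product end of the path.

How far along is each bond? A convention comes in here: the bond orders are of Wiberg's kind, in the IAO basis and the charges are IAO charges, at B3LYP-D3(BJ)/def2-SVP. The calculation gives a bond order of 0.46 for C8-C9 at the transition state and a bond order of 0.36 for N2-C9. In terms of progress, C8-C9 stands at 46% of its change in bond order, and N2-C9 stands at 71% of its change in bond order. On the sequence, along the path C8-C9 lags behind N2-C9, and along the path the bonds change in one stage. On average, the two forming and breaking bonds have made 59% of their change in bond order on average at the transition state. The calculation also gives a synchronicity of 0.78 at the transition state.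

The charges on the departing nitrogen are worth keeping. The calculation puts -0.26 e on N2 at the reactant end of the path and then -0.44 e on N2 at the transition state.

Now the energies, again with the convention up front: unless something else is named, an energy here is an electronic energy at ωB97M-V/def2-TZVP on geometries from B3LYP-D3(BJ)/def2-SVP in the gas phase, and a barrier is counted from the minimum at the reactant end of the path. For the climb, on this one geometry the barrier in electronic energy above the minimum at the reactant end of the path in the gas phase comes to 104.9 kcal/mol at B3LYP-D3(BJ)/def2-SVP, 105.2 kcal/mol at M06-2X/def2-TZVP and 104.3 kcal/mol at ωB97M-V/def2-TZVP. For the whole step the calculation gives a reaction energy of 58.3 kcal/mol in electronic energy between the minima at the two ends of the path at ωB97M-V/def2-TZVP//B3LYP-D3(BJ)/def2-SVP in the gas phase.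

The verdicts, item by item. On the forming bond: the blind forecast of 1.78 Å for C8-C9 at the transition state came out 0.02 Å too short, which counts as a hit. On the breaking bond: the forecast of 2.05 Å for N2-C9 came out 0.02 Å too long, which counts as a hit. On where the saddle point stands: the blind forecast that the transition state would be late does not hold: the saddle point is central. On the height: the blind forecast of 72.0 kcal/mol for the barrier in electronic energy above the minimum at the reactant end of the path at ωB97M-V/def2-TZVP//B3LYP-D3(BJ)/def2-SVP in the gas phase came out 32.3 kcal/mol too low.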